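`C[C:7]1=[C:4](c2cccc(F)c2)[C@@H:1]2CC[C@H:5]1[C:2]2=[O:9]>>C[C:7]1=[CH:5]CC[CH:1]=[C:4]1c1cccc(F)c1.[C-:2]#[O+:9]`

`CC(C)O[C:4]1=[C:7](C)[C@H:5]2CC[C@@H:1]1[C:2]2=[O:9]>>CC(C)O[C:4]1=[CH:1]CC[CH:5]=[C:7]1C.[C-:2]#[O+:9]`

Each of the two reactions drawn here, read from left to right, is a cheletropic loss of carbon monoxide from a cyclic ketone to a diene.

The 3-fluorophenyl member and the isopropoxy member share one skeleton: a six-membered carbon ring spanned by a carbonyl bridge of one carbon. Each reactant is a bridged bicyclic ketone. In both, C1 and C5 are the bridgehead carbons, and three bridges join them. The carbonyl carbon C2, which carries O9, forms the first bridge. Two methylene carbons form the second. The third is the drawn double bond C4-C7, with C4 bonded to C1 and C7 bonded to C5. C7 carries a methyl group in both reactants.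

The change as drawn is also common to both members. Two bonds break and none forms: C1-C2 breaks and C5-C2 breaks. C1-C4 rises to a double bond, C7-C5 rises to a double bond, C2-O9 rises to a triple bond, and C4-C7 drops to a single bond. C2 and O9 make up the carbon monoxide. The other product is a cyclohexadiene built on the six-membered ring of the reactant.

The one group that differs stands on C4. The 3-fluorophenyl member has a fluorinated benzene ring there, attached through carbon, and the isopropoxy member has an isopropoxy group, attached through oxygen. C4 is an end of neither breaking bond. It sits next to C1, an end of C1-C2, and it is an atom of both C1-C4 and C4-C7.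

The barriers are given at B3LYP-D3(BJ)/def2-SVP, in the gas phase, all of them; either member's barrier starts from the reactant at its lowest located minimum; at 1.0 kcal/mol or less a gap counts as too close to call; no structure is optimised anew for the other kind of energy: geometries and harmonic frequencies are those of B3LYP-D3(BJ)/def2-SVP; for the free energies every molecule counts as an ideal gas at 1 atm and 298.15 K.

The 3-fluorophenyl member's barrier stands at 36.5 kcal/mol and the isopropoxy member's at 34.2 kcal/mol in electronic energy, a gap of 2.3 kcal/mol with the isopropoxy member as the lower.

In free energy, the 3-fluorophenyl member has a barrier of 33.0 kcal/mol and the isopropoxy member one of 31.2 kcal/mol; the gap is 1.8 kcal/mol, and the lower barrier is the isopropoxy member's.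

The barriers move by -3.5 kcal/mol for the 3-fluorophenyl member and by -3.0 kcal/mol for the isopropoxy member between electronic energy and free energy; taken as the isopropoxy member's barrier less the 3-fluorophenyl member's, the gap is -2.3 kcal/mol in electronic energy and -1.8 kcal/mol in free energy, a move of 0.5 kcal/mol.

For the 320 pairs counted in this class, which 264 reactions make up, a barrier's move has a median size of 3.0 kcal/mol, a gap's move one of 0.3 kcal/mol, and eight of ten gaps move by no more than 0.8 kcal/mol; where the gap is called in electronic energy, in 131 pairs, the order holds in free energy in 111, turns in none and is too close to call in 20; the count takes in this pair too.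

Where a further pair of the class comes in, carry the gap over from electronic energy to free energy unchanged and allow 0.8 kcal/mol, which covers eight cases of ten; against a gap's 0.3 kcal/mol, a barrier's own median move is 3.0 kcal/mol: twice as much or more; how true the harmonic treatment is lies outside these numbers.

Here the gap moves by 0.5 kcal/mol, which is within the allowance of 0.8 kcal/mol; the pair's order holds: the isopropoxy member has the lower barrier in electronic energy and in free energy.

How often such an estimate holds was counted on some computed cases of the class; for further cases it may hold less often.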